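The furan ring of `C=C/C=C/[c:4]1[cH:1][cH:8][cH:3]o1` carries a butadienyl chain on C4, beside the ring oxygen, while C3, on the other side of that oxygen, bears hydrogen alone. In `[O:5]=[CH:2]C(F)F` the carbonyl carbon C2 holds a difluoromethyl group and one hydrogen, and O5 is the carbonyl oxygen.

What happens to these atoms? The step as drawn is `C=C/C=C/[c:4]1o[cH:3][cH:8][cH:1]1.FC(F)[CH:2]=[O:5]>>C=C/C=C/[C@@:4]12O[C@@H:3]([CH:8]=[CH:1]1)[C@H:2](C(F)F)[O:5]2`. The step drawn here, read from left to right, is a hetero-Diels-Alder reaction of a diene with a heterodienophile. Two bonds form, C3-C2 and C4-O5. C2-O5 drops to a single bond, C3-C8 drops to a single bond, C1-C4 drops to a single bond and C8-C1 rises to a double bond. At the transition state the reacting atoms form a ring of six atoms, exo with the difluoromethyl group as the reference.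

How high should the climb be? The forecaster reasoned that furan would be a reluctant diene because its ring would have to give up its stabilisation. The forecaster reasoned that a carbonyl would be a poor dienophile because its pi bond would be strong. The forecaster expected the difluoromethyl group to lower the acceptor orbital of the carbonyl. The forecaster thought the chain would raise the donor orbital of the furan. It concluded that these effects would compensate in part.

And the energy of the whole step? The forecaster reasoned that the new sigma bonds would be paid for by the loss of the carbonyl pi bond and the pi system of the furan. It expected a product that would lose the conjugation of the chain with the ring. It expected a reaction close to thermoneutral and slightly downhill in electronic energy.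

So how high is the saddle point? What follows is electronic energy at ωB97M-V/def2-TZVP on geometries from B3LYP-D3(BJ)/def2-SVP in the gas phase, with each barrier counted from the separated molecules, wherever nothing else is named. The calculation gives a 17.0 kcal/mol barrier at ωB97M-V/def2-TZVP//B3LYP-D3(BJ)/def2-SVP in the gas phase, in electronic energy, above the separated molecules. For this climb, the blind forecast of 27.0 kcal/mol for the barrier in electronic energy above the separated molecules at ωB97M-V/def2-TZVP//B3LYP-D3(BJ)/def2-SVP in the gas phase turned out 10.0 kcal/mol too high.

What do the other kinds of energy make of the same saddle point? Zero-point energy comes in with an 18.7 kcal/mol barrier at ωB97M-V/def2-TZVP//B3LYP-D3(BJ)/def2-SVP in the gas phase, in electronic energy with zero-point energy, above the separated molecules.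

The enthalpy of activation is the enthalpy of the transition state minus that of the starting point: electronic energy plus zero-point energy, thermal motion and pressure-volume work. Here the climb comes out as a 17.8 kcal/mol barrier at ωB97M-V/def2-TZVP//B3LYP-D3(BJ)/def2-SVP in the gas phase, in enthalpy, above the separated molecules.

Free energy is the next question. The harmonic treatment yields a 32.3 kcal/mol barrier at ωB97M-V/def2-TZVP//B3LYP-D3(BJ)/def2-SVP in the gas phase, in free energy (harmonic, 1 atm), above the separated molecules. Treating the low modes after Grimme yields a 32.9 kcal/mol barrier at ωB97M-V/def2-TZVP//B3LYP-D3(BJ)/def2-SVP in the gas phase, in free energy (low modes after Grimme, 1 atm), above the separated molecules. A change of standard state leaves two values, a 30.4 kcal/mol barrier at ωB97M-V/def2-TZVP//B3LYP-D3(BJ)/def2-SVP in the gas phase, in free energy (harmonic, 1 M), above the separated molecules and a 31.0 kcal/mol barrier at ωB97M-V/def2-TZVP//B3LYP-D3(BJ)/def2-SVP in the gas phase, in free energy (low modes after Grimme, 1 M), above the separated molecules.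

Up to here every count began at the separated molecules. What if it begins at the complex that the two partners form? The calculation then has a 21.9 kcal/mol barrier at ωB97M-V/def2-TZVP//B3LYP-D3(BJ)/def2-SVP in the gas phase, in electronic energy, above the complex of the two partners. The same zero in free energy gives a 24.9 kcal/mol barrier at ωB97M-V/def2-TZVP//B3LYP-D3(BJ)/def2-SVP in the gas phase, in free energy (low modes after Grimme, 1 atm), above the complex of the two partners.

Where does the step lead? The step has a -2.4 kcal/mol reaction energy at ωB97M-V/def2-TZVP//B3LYP-D3(BJ)/def2-SVP in the gas phase, in electronic energy, between the separate, relaxed molecules of the two sides. The blind forecast of -3.0 kcal/mol for the reaction energy in electronic energy between the separate, relaxed molecules of the two sides at ωB97M-V/def2-TZVP//B3LYP-D3(BJ)/def2-SVP in the gas phase turned out 0.6 kcal/mol too low, which counts as a hit. The path has a 2.8 kcal/mol reaction energy at ωB97M-V/def2-TZVP//B3LYP-D3(BJ)/def2-SVP in the gas phase, in electronic energy, between the minima at the two ends of the path. The path also shows an 11.7 kcal/mol reaction energy at B3LYP-D3(BJ)/def2-SVP in the gas phase, in electronic energy, between the minima at the two ends of the path.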